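Question: how high is the barrier for the ring contraction of `C[C:9]1=[C:4](O)[C:8](=[O:7])[CH2:3]N1` to `CC1(C(O)=C=O)CN1`, and how does that number move when the level of theory is changed on fixed structures?

At the saddle point the reacting atoms form a ring of four: C3, C8, C4 and C9. The labelled reaction is `C[C:9]1=[C:4](O)[C:8](=[O:7])[CH2:3]N1>>C[C:9]1([C:4](O)=[C:8]=[O:7])N[CH2:3]1`. In the reactant these four carbons belong to a five-membered ring, which the nitrogen completes. C3 is a methylene carbon bonded to the nitrogen and to the carbonyl carbon C8. C8 carries O7 and is bonded to C4, which bears the hydroxyl group. C4 is joined by a double bond to C9, the carbon with the methyl group, and C9 is bonded to the nitrogen.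

The product keeps the nitrogen bonded to both C3 and C9. The bond C3-C8 breaks and the bond C3-C9 forms, so a three-membered ring of C3, C9 and the nitrogen closes. The methylene carbon thus moves from the carbonyl carbon to the methyl-bearing carbon. The bond C4-C9 drops to a single bond and the bond C4-C8 rises to a double bond. The chain of C4, C8 and O7 now hangs outside the small ring as a substituent on C9, with C8 doubly bonded on both sides.

Two questions are open. How high is the climb to this four-membered arrangement? And what does each change of level do to it, when the saddle point and the minima on both sides are kept as first optimised and the other levels are single points on those structures?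

The convention comes first: the level is B3LYP-D3(BJ)/def2-SVP in the gas phase and the energies are given in electronic energy, unless something else is named; a barrier is counted from the minimum at the reactant end of the path.

Now the shifts, beginning with the level of the same name that lacks the correction term. The calculation gives that in electronic energy in the gas phase, the change from B3LYP-D3(BJ)/def2-SVP to B3LYP/def2-SVP//B3LYP-D3(BJ)/def2-SVP moves the barrier, counted from the minimum at the reactant end of the path, by 0.1 kcal/mol, which counts as about the same. Next comes the second name, with its other basis set, where the calculation gives that in electronic energy in the gas phase, the change from B3LYP-D3(BJ)/def2-SVP to M06-2X/def2-TZVP//B3LYP-D3(BJ)/def2-SVP moves the barrier, counted from the minimum at the reactant end of the path, by 1.0 kcal/mol, which counts as about the same. For the third name the calculation gives that in electronic energy in the gas phase, the change from B3LYP-D3(BJ)/def2-SVP to ωB97M-V/def2-TZVP//B3LYP-D3(BJ)/def2-SVP moves the barrier, counted from the minimum at the reactant end of the path, by 0.7 kcal/mol, which counts as about the same.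

The barriers themselves come in the same order of levels. According to the calculation, keeping the structures of the saddle point and of the minima on both sides as B3LYP-D3(BJ)/def2-SVP gave them, the barrier in electronic energy above the minimum at the reactant end of the path in the gas phase is 89.9 kcal/mol at B3LYP-D3(BJ)/def2-SVP, 89.8 kcal/mol at B3LYP/def2-SVP, 88.9 kcal/mol at M06-2X/def2-TZVP and 89.3 kcal/mol at ωB97M-V/def2-TZVP.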